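`[CH2:4]=[S+:5][O-:9].C[C:7](C)=[CH:6]C=O>>C[C:7]1(C)[O:9][S:5][CH2:4][C@H:6]1C=O`

`[CH2:4]=[S+:5][O-:9].C[C:7](C)=[CH:6]C(F)F>>C[C:7]1(C)[O:9][S:5][CH2:4][C@@H:6]1C(F)F`

One class holds both reactions shown: taken from left to right as drawn, either one is a 1,3-dipolar cycloaddition of a sulfine (a thiocarbonyl oxide) to an alkene.

The formyl member and the difluoromethyl member share one partner on the left-hand side: the sulfine, with its methylene carbon C4 double-bonded to S5 and with O9 on S5, drawn with a positive charge on S5 and a negative one on O9. The other partner in each is an alkene, a separate molecule with C6 double-bonded to C7 and two methyl groups on C7. On the right-hand side of each reaction stands one neutral molecule, a five-membered ring running C4, S5, O9, C7, C6 and back to C4. Two bonds are new there: C4-C6 forms, joining the methylene carbon to the alkene, and O9-C7 forms, joining the oxygen to the carbon with the methyl groups. C4-S5 drops to a single bond, and C6-C7 drops to a single bond as well. The drawn charges on S5 and O9 are gone. The one group that is changed sits on C6: a formyl group in the formyl member, a difluoromethyl group in the difluoromethyl member. C6 is an atom whose bonds change. The group stands directly on it on the left-hand side, and on the right-hand side it stands on ring atom C6, which carries the new bond to C4 and the bond to C7.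

A difference of 1.0 kcal/mol or less is too close to call; above that, the lower reaction energy is the more negative or less positive one; reactants and products keep their gas-phase structures, and the solvent model is applied to these in a single-point calculation; right-hand side less left-hand side, taken between the separate, relaxed molecules of the two sides: that is either member's reaction energy; the reaction energies compared are electronic ones, from the single level B3LYP-D3(BJ)/def2-SVP.

The formyl member has a reaction energy of -42.2 kcal/mol in the gas phase, the difluoromethyl member one of -48.8 kcal/mol: the difluoromethyl member is lower in reaction energy by 6.6 kcal/mol.

For the reaction energy in a conductor-like polarizable continuum model of acetonitrile the calculation returns -39.4 kcal/mol for the formyl member and -45.3 kcal/mol for the difluoromethyl member; the difference comes to 5.9 kcal/mol, and the lower value belongs to the difluoromethyl member.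

On paper, the difluoromethyl member's reaction forwards and the formyl member's backwards add up to an exchange, whose energy is the difluoromethyl member's reaction energy less the formyl member's.

On going from the gas phase to the conductor-like model of acetonitrile the reaction energy of the formyl member shifts by +2.8 kcal/mol, the one of the difluoromethyl member by +3.5 kcal/mol; with its sign, the difference is -6.6 kcal/mol before and -5.9 kcal/mol after the change, 0.7 kcal/mol apart.

From 376 reactions of this class 480 pairs were formed and counted: a pair's difference changes by a median of 0.6 kcal/mol, against 3.4 kcal/mol for a reaction energy alone, both as sizes; in eight pairs out of ten the change is 1.1 kcal/mol or less; ranking is possible in the gas phase for 374 pairs: in the conductor-like model of acetonitrile the ranking comes out the same in 338, opposite in none, too close to call in 36; this pair was itself counted.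

If a further pair from the class is to be judged, no correction is applied: the difference in the gas phase is taken over in the conductor-like model of acetonitrile, and eight times out of ten that misses by 1.1 kcal/mol or less; the lower member stays the lower in 338 of 374 pairs that can be ranked; one reaction energy alone shifts by 3.4 kcal/mol in the median, at least double the 0.6 kcal/mol of a difference; the accuracy of the continuum model is not what these counts test.

Held against that rule, this pair's difference changes by 0.7 kcal/mol, within the rule's 1.1 kcal/mol; the ranking is the same both times: the difluoromethyl member lies lower in the gas phase and in the conductor-like model of acetonitrile.

How often such an estimate holds was counted on some computed cases of the class; for further cases it may hold less often.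

Oxidised sulfur needs a larger basis than def2-SVP. B3LYP-D3(BJ)/def2-SVP puts the gas-phase reaction energies too low: on the same geometries ωB97M-V/def2-TZVP gives -35.5 kcal/mol for the formyl member and -39.1 kcal/mol for the difluoromethyl member.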